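Let us put the step on the board: `c1ccc(-[c:2]2[cH:1][cH:6]o[cH:5]2)cc1.FC(F)(F)[CH:4]=[O:3]>>FC(F)(F)[C@@H:4]1[C@H:6]2O[C@H:5]([C:2](c3ccccc3)=[CH:1]2)[O:3]1`.

We begin with the bonds. Two bonds have to form, C6-C4 and C5-O3, and no bond breaks outright. C6 and C5 are the two carbons that flank the ring oxygen of the five-membered ring, and C2 carries the phenyl group. C4 is the aldehyde carbon, with the trifluoromethyl group on it, and O3 is its oxygen. The carbon end of the aldehyde goes to C6, and its oxygen end goes to C5. C4-O3 drops to a single bond. C6-C1 drops to a single bond, and so does C2-C5, and C1-C2 rises to a double bond. In the product, C5 carries both the ring oxygen and O3.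

The step drawn here, read from left to right, is a hetero-Diels-Alder reaction of a diene with a heterodienophile.

The calculation locates the saddle point of this step, and the minima on both sides, at B3LYP-D3(BJ)/def2-SVP. At the saddle point the reacting atoms form a ring of six atoms, and the shape is endo, with the trifluoromethyl group as the reference group. Every other level on our board is a single point on those same structures. Three questions are open. What does going to each other level do to the barrier? What barrier does each level then give? And what does each level give for the reaction energy?

For the energies, unless something else is named, an energy here is an electronic energy at B3LYP-D3(BJ)/def2-SVP in the gas phase and a barrier is counted from the separated molecules. We take the shifts as a column, one level to a line. On the top line, from B3LYP-D3(BJ)/def2-SVP to B3LYP/6-31G(d)//B3LYP-D3(BJ)/def2-SVP the barrier, counted from the separated molecules, rises by 5.5 kcal/mol; both barriers are in electronic energy in the gas phase. On the second line, from B3LYP-D3(BJ)/def2-SVP to B3LYP-D3(BJ)/def2-TZVP//B3LYP-D3(BJ)/def2-SVP the barrier, counted from the separated molecules, rises by 4.2 kcal/mol; both barriers are in electronic energy in the gas phase. The third line brings in another name, and from B3LYP-D3(BJ)/def2-SVP to ωB97M-V/def2-TZVP//B3LYP-D3(BJ)/def2-SVP the barrier, counted from the separated molecules, rises by 1.9 kcal/mol; both barriers are in electronic energy in the gas phase. Two lines remain, one name with two basis sets. On the fourth line, from B3LYP-D3(BJ)/def2-SVP to ωB97X-D/6-311+G(d,p)//B3LYP-D3(BJ)/def2-SVP the barrier, counted from the separated molecules, rises by 2.8 kcal/mol; both barriers are in electronic energy in the gas phase. On the fifth, from B3LYP-D3(BJ)/def2-SVP to ωB97X-D/def2-TZVP//B3LYP-D3(BJ)/def2-SVP the barrier, counted from the separated molecules, rises by 5.1 kcal/mol; both barriers are in electronic energy in the gas phase.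

With the shifts on the board, we write the barriers themselves in the same order of levels. In the calculation, one set of structures, the saddle point and the minima on both sides as optimised at B3LYP-D3(BJ)/def2-SVP, gives a barrier in electronic energy above the separated molecules in the gas phase of 11.6 kcal/mol at B3LYP-D3(BJ)/def2-SVP, 17.1 kcal/mol at B3LYP/6-31G(d), 15.8 kcal/mol at B3LYP-D3(BJ)/def2-TZVP, 13.5 kcal/mol at ωB97M-V/def2-TZVP, 14.4 kcal/mol at ωB97X-D/6-311+G(d,p) and 16.7 kcal/mol at ωB97X-D/def2-TZVP.

Now we turn to the other end of the path, the product against the two separate reactants. The column opens with a reaction energy that comes to -4.3 kcal/mol in electronic energy between the separate, relaxed molecules of the two sides at B3LYP-D3(BJ)/def2-SVP in the gas phase. Under it stands a reaction energy that comes to 0.2 kcal/mol in electronic energy between the separate, relaxed molecules of the two sides at B3LYP/6-31G(d)//B3LYP-D3(BJ)/def2-SVP in the gas phase. Next comes a reaction energy that comes to 1.0 kcal/mol in electronic energy between the separate, relaxed molecules of the two sides at B3LYP-D3(BJ)/def2-TZVP//B3LYP-D3(BJ)/def2-SVP in the gas phase. The line beneath holds a reaction energy that comes to -7.5 kcal/mol in electronic energy between the separate, relaxed molecules of the two sides at ωB97M-V/def2-TZVP//B3LYP-D3(BJ)/def2-SVP in the gas phase. The two remaining lines carry a reaction energy that comes to -5.4 kcal/mol in electronic energy between the separate, relaxed molecules of the two sides at ωB97X-D/6-311+G(d,p)//B3LYP-D3(BJ)/def2-SVP in the gas phase and a reaction energy that comes to -3.6 kcal/mol in electronic energy between the separate, relaxed molecules of the two sides at ωB97X-D/def2-TZVP//B3LYP-D3(BJ)/def2-SVP in the gas phase.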